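One starting molecule, two ways for the boron to walk. The molecule is `C[B:6](C)[C@@H:2]1[CH:5]=[CH:4][CH:1]=[C:8]1c1cc(F)cc(F)c1`: a five-membered carbon ring with two double bonds and one saturated ring carbon. That saturated carbon, C2, carries the dimethylboryl group and a hydrogen. Its two ring neighbours differ. C8 carries the difluorophenyl group and C5 carries a hydrogen. The boron can step to either neighbour, and that is the whole fork.

The shift onto the substituted carbon is drawn as `C[B:6](C)[C@@H:2]1[CH:5]=[CH:4][CH:1]=[C:8]1c1cc(F)cc(F)c1>>C[B:6](C)[C@:8]1(c2cc(F)cc(F)c2)[CH:2]=[CH:5][CH:4]=[CH:1]1`. B6-C8 forms and B6-C2 breaks. The double bonds move round the ring in the same step: C2-C5 rises to a double bond, C1-C4 rises to a double bond, C8-C1 drops to a single bond and C4-C5 drops to a single bond. C8 ends up holding boron and the aryl group on one carbon, with no hydrogen.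

The shift away from the group is drawn as `C[B:6](C)[C@H:2]1[CH:5]=[CH:4][CH:1]=[C:8]1c1cc(F)cc(F)c1>>C[B:6](C)[C@@H:5]1[CH:2]=[C:8](c2cc(F)cc(F)c2)[CH:1]=[CH:4]1`. The starting molecule is drawn here as the mirror image of the one above, but either enantiomer can take either path. B6-C5 forms and B6-C2 breaks. Here C2-C8 rises to a double bond, C4-C1 rises to a double bond, C5-C4 drops to a single bond and C1-C8 drops to a single bond. The aryl group stays on a double-bonded ring carbon, and the boron lands on a ring carbon that keeps its hydrogen. Both shifts break the same bond, B6-C2, and differ in the carbon that takes the boron.

Anyone who has made this compound wants to know where the boron is heading, and three things are open. How far have the two bonds to boron come at each transition state? How high is each barrier? Which of the two shifts has the lower barrier, and by how much?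

For the energies that now enter, barriers are counted from the reactant at its lowest located minimum; unless something else is named they are given in electronic energy, in the gas phase, at ωB97M-V/def2-TZVP//B3LYP-D3(BJ)/def2-SVP. For how far a bond has changed, bond orders are Wiberg bond orders in the IAO basis, at B3LYP-D3(BJ)/def2-SVP.

Start with the shift onto the substituted carbon. The optimised saddle point has lengths of 1.77 Å for B6-C8 and 1.87 Å for B6-C2 at the transition state of the shift onto the substituted carbon path. On progress, the two forming and breaking bonds have made 65% of their change in bond order on average. This path comes to a barrier of 9.7 kcal/mol in electronic energy above the reactant at its lowest located minimum at B3LYP-D3(BJ)/def2-SVP in the gas phase on the shift onto the substituted carbon path.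

Now the shift away from the group, with the same questions. Its saddle point has lengths of 1.76 Å for B6-C5 and 1.82 Å for B6-C2 at the transition state of the shift away from the group path. On progress, the two forming and breaking bonds have made 57% of their change in bond order on average. This path has a barrier of 5.2 kcal/mol in electronic energy above the reactant at its lowest located minimum at B3LYP-D3(BJ)/def2-SVP in the gas phase on the shift away from the group path.

Now the two paths side by side: going from the shift onto the substituted carbon path to the shift away from the group path lowers the barrier in electronic energy above the reactant at its lowest located minimum at ωB97M-V/def2-TZVP//B3LYP-D3(BJ)/def2-SVP in the gas phase by 3.5 kcal/mol, from 7.5 kcal/mol to 4.0 kcal/mol. As for the verdict, the shift away from the group path is favoured over the shift onto the substituted carbon path, of the paths computed.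

What sets the two saddle points apart? Begin with the bond that both shifts break. B6-C2 at the transition state of the shift onto the substituted carbon path, 1.87 Å, is longer than that bond at the transition state of the shift away from the group path, 1.82 Å. How far have the two changing bonds come, path against path? The mean share of their change in bond order that the two forming and breaking bonds have made at the transition state of the shift away from the group path, 57%, is smaller than that at the transition state of the shift onto the substituted carbon path, 65%. Where does each saddle point stand on the way from reactant to product? The transition state of the shift onto the substituted carbon path is late, and the transition state of the shift away from the group path is central. Do the changing bonds keep pace with one another on each path? The synchronicity at the transition state of the shift onto the substituted carbon path, 0.94, and that at the transition state of the shift away from the group path, 0.92, are about the same.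

That leaves the products. One carries boron and the aryl group on a single ring carbon, and the other has them on separate ring carbons. Set against the starting molecule, the reaction energy in electronic energy between the separate, relaxed molecules of the two sides at ωB97M-V/def2-TZVP//B3LYP-D3(BJ)/def2-SVP in the gas phase on the shift onto the substituted carbon path, 5.7 kcal/mol, is higher than that on the shift away from the group path, 1.7 kcal/mol.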